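`C[C:1](=[S:2])[O:7][c:9]1ccccc1-c1cccnc1>>C[C:1]([S:2][c:9]1ccccc1-c1cccnc1)=[O:7]`

`C[C:1](=[S:2])[O:7][c:9]1ccccc1Oc1ccccc1>>C[C:1]([S:2][c:9]1ccccc1Oc1ccccc1)=[O:7]`

One class holds both reactions shown: taken from left to right as drawn, either one is a 1,3 shift of an aryl group from oxygen to sulfur in O-aryl thiono compounds.

The 3-pyridyl member and the phenoxy member share the same reacting core: a methyl group on C1, and a benzene ring attached at C9. On the left-hand side of each, C1 is double-bonded to S2 and single-bonded to O7, and O7 links C1 to the ring at C9. On the right-hand side, S2 links C1 to the ring at C9, and O7 is a carbonyl oxygen on C1. The right-hand side has one bond between atoms that were unconnected on the left-hand side: C9-S2 forms. C9-O7 breaks and is gone. As drawn, O7-C1 rises to a double bond and C1-S2 drops to a single bond.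

Now the one group that differs. In the 3-pyridyl member the benzene ring carries a pyridine ring, joined by a direct bond between two ring carbons, and one carbon separates the pyridine nitrogen from the point of attachment. In the phenoxy member the benzene ring carries a phenyl ring joined through an oxygen atom of its own, which is a different atom from O7. In both members the group stands on the ring carbon next to C9, on the left-hand and the right-hand side alike. It sits on none of the atoms whose bonds change: it is next to C9, and further off from O7, S2 and C1.

The structures of reactants and products were optimised once, at B3LYP-D3(BJ)/def2-SVP, and their harmonic frequencies come from that level too; a difference of 1.0 kcal/mol or less is too close to call; above that, the lower reaction energy is the more negative or less positive one; a reaction energy is, for both members, the difference between the reactant and the product, each at its lowest located minimum, left-hand side subtracted from right-hand side; the reaction energies compared come from the single level B3LYP-D3(BJ)/def2-SVP, for the gas phase; in the zero-point-corrected energy each molecule's electronic energy is raised by the zero-point energy of its harmonic vibrations.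

Taken in electronic energy, the reaction energy is -10.0 kcal/mol in the 3-pyridyl member's case and -11.9 kcal/mol in the phenoxy member's: the phenoxy member is lower in reaction energy by 1.9 kcal/mol.

The 3-pyridyl member's reaction energy in the zero-point-corrected energy amounts to -10.7 kcal/mol, the phenoxy member's to -12.6 kcal/mol; the two differ by 1.9 kcal/mol, with the phenoxy member the lower.

The phenoxy member's reaction energy less the 3-pyridyl member's equals the energy of an exchange on paper, in which the phenoxy member's reaction runs forwards and the 3-pyridyl member's backwards.

The 3-pyridyl member's reaction energy shifts by -0.7 kcal/mol between electronic energy and the zero-point-corrected energy; the phenoxy member's shifts by -0.7 kcal/mol; the difference is -1.9 kcal/mol both times: unchanged to the tenth.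

The count for this class covers 160 pairs built from 145 reactions: this change of the kind of energy shifts a reaction energy by 0.6 kcal/mol and the difference within a pair by 0.1 kcal/mol, median sizes; in eight pairs out of ten the difference changes by at most 0.1 kcal/mol; a lower member can be named in electronic energy in 60 pairs: in the zero-point-corrected energy the same member is lower in 57, the other in none, and the call is too close in 3; this pair is one of the pairs counted for the class.

If a pair is a new one of this class, the difference in electronic energy serves as the estimate in the zero-point-corrected energy, to within 0.1 kcal/mol eight times out of ten; the ranking is kept in 57 of 60 ranked pairs; a difference changes by 0.1 kcal/mol in the median, a reaction energy on its own shifts by 0.6 kcal/mol: at least twice as much; the 0.1 kcal/mol reflects how the differences scatter, not how accurate the harmonic treatment is.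

In this pair the difference is the same to the tenth at both settings, within the rule's 0.1 kcal/mol; the phenoxy member stays the lower member, in electronic energy and in the zero-point-corrected energy.

How often such an estimate holds was counted on some computed cases of the class; for further cases it may hold less often.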